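Bonds to make and break in `ClC[CH2:4][CH2:5][O:1][CH:3]=[O:7]>>[OH:7][CH:3]=[O:1].ClC[CH:4]=[CH2:5]`: H4-O7 forms, H4-C4 breaks, C5-O1 breaks. That is one new bond and two lost ones. Three further bonds change between single and double as drawn: C4-C5 rises to a double bond, O1-C3 rises to a double bond, C3-O7 drops to a single bond.

Now the reactant `[O:7]=[CH:3][O:1][CH2:5][CH2:4]CCl`, walked atom by atom. It is a formate ester on a three-carbon chain. From the chlorine end: a chloromethylene carbon, then C4, a methylene carrying H4, then C5, a methylene bonded to O1. O1 is the ester oxygen in the chain. It is bonded to the formyl carbon C3, and C3 carries the carbonyl oxygen O7.

Trace a path from H4 through the chain: H4, C4, C5, O1, C3, O7, and back to H4 through the new bond. Every bond on my list lies on this path. At the saddle point these reacting atoms form a ring of six atoms. The chlorine stands outside that ring, and its bond to carbon stays as drawn on both sides.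

Product side: O7 carries the former H4 and O1 is the carbonyl oxygen on C3, which gives formic acid `O=CO`. The two oxygens swap jobs: the ester's carbonyl oxygen ends up as the acid's hydroxyl oxygen, and the chain oxygen ends up as its carbonyl oxygen. C4 and C5 end as the alkene carbons of allyl chloride `[CH2:5]=[CH:4]CCl`, with C5 the terminal methylene and C4 the carbon holding the chloromethylene group. No atom in the three drawn species bears a formal charge. One molecule goes in and two come out.

What is left to ask: how high is the saddle point?

Each number in a solvent rests on single points at the gas-phase geometries, in electronic energy at B3LYP-D3(BJ)/def2-SVP, and is set against the gas phase; the barrier is counted from the minimum at the reactant end of the path; up to 0.5 kcal/mol counts as about the same. The calculation finds a barrier of 49.5 kcal/mol in the gas phase. For acetonitrile, the conductor-like model lowers the barrier by 0.3 kcal/mol; SMD lowers it by 0.3 kcal/mol: both count as about the same as in the gas phase. For toluene, the conductor-like model lowers the barrier by 0.2 kcal/mol; SMD lowers it by 0.1 kcal/mol: both count as about the same as in the gas phase. In the conductor-like model the barrier comes out about the same in acetonitrile and in toluene: 0.1 kcal/mol apart. By charge is meant the IAO charge. The named atoms are H4 on the chain carbon C4, its neighbour C5, the chain oxygen O1, the formyl carbon C3 and the carbonyl oxygen O7, and the bonds that change at them are H4-O7, which forms, H4-C4 and C5-O1, which break, C4-C5 and O1-C3, which each rise to a double bond, and C3-O7, which drops to a single bond. Signs aside, the named atoms bear 0.33 e more charge at the transition state than at the reactant end of the path. Of every 100 steps computed alike whose named atoms bear over 0.10 e more charge, signs aside, at the transition state, acetonitrile in the conductor-like model lowers the barrier in 71, leaves it about the same in 20 and raises it in 9: this step is one of the 20 with about the same barrier; in SMD acetonitrile leaves this step's barrier about the same.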